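`[H]/[N:5]=[C:6](/O)[CH:4](N)[C:9](C)=O`

Look at the ring in which the bonds change: at the saddle point the reacting atoms N5, C6, C4 and C9 form a ring of four atoms. Where do they sit in the starting molecule? You can read it off `[H]/[N:5]=[C:6](/O)[CH:4](N)[C:9](C)=O`. C4 carries an amino group and is joined to two carbons. One is C6, which bears a hydroxyl group and is doubly bonded to N5. The other is C9, the carbonyl carbon of the acetyl group.

Now turn to the other side, `C[C:9](=O)[NH:5]/[C:6](O)=[CH:4]/N`. What has happened to the acetyl group? It has left carbon and sits on nitrogen. The bond N5-C9 forms, and C9-C4 breaks. The drawn structures show two further changes in the same step: C6-C4 rises to a double bond, and N5-C6 drops to a single bond. The whole step is `[H]/[N:5]=[C:6](/O)[CH:4](N)[C:9](C)=O>>C[C:9](=O)[NH:5]/[C:6](O)=[CH:4]/N`.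

The saddle point and the minima on either side of it were optimised at B3LYP-D3(BJ)/def2-SVP, and every other level named below is a single point on those structures. What is open, then? How high is the barrier of this acetyl shift at each level? And how does the number differ once the level is changed?

A convention comes ahead of any number: energies are given in electronic energy at B3LYP-D3(BJ)/def2-SVP in the gas phase, unless something else is named, and a barrier is counted from the minimum at the reactant end of the path.

How high is the barrier, level by level? Here is what the calculation finds: with the saddle point and the minima on both sides kept as optimised at B3LYP-D3(BJ)/def2-SVP, the barrier in electronic energy above the minimum at the reactant end of the path in the gas phase comes to 57.0 kcal/mol at B3LYP-D3(BJ)/def2-SVP, 58.7 kcal/mol at M06-2X/def2-TZVP and 60.3 kcal/mol at ωB97M-V/def2-TZVP.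

And the two ends of the path, how do they stand to each other? At the geometry's own level you get a reaction energy of -8.9 kcal/mol in electronic energy between the minima at the two ends of the path at B3LYP-D3(BJ)/def2-SVP in the gas phase. The next level yields a reaction energy of -4.8 kcal/mol in electronic energy between the minima at the two ends of the path at M06-2X/def2-TZVP//B3LYP-D3(BJ)/def2-SVP in the gas phase. The third level yields a reaction energy of -2.6 kcal/mol in electronic energy between the minima at the two ends of the path at ωB97M-V/def2-TZVP//B3LYP-D3(BJ)/def2-SVP in the gas phase.

That leaves the shifts against the geometry's own level, taken in the same order. Going from B3LYP-D3(BJ)/def2-SVP to M06-2X/def2-TZVP//B3LYP-D3(BJ)/def2-SVP, in electronic energy in the gas phase, raises the barrier, counted from the minimum at the reactant end of the path, by 1.7 kcal/mol. Going from B3LYP-D3(BJ)/def2-SVP to ωB97M-V/def2-TZVP//B3LYP-D3(BJ)/def2-SVP, in electronic energy in the gas phase, raises the barrier, counted from the minimum at the reactant end of the path, by 3.3 kcal/mol.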